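`CO[C:4]1=[C:1](C(C)C)[C@H:3]2CC[C@@H:6]1[C:2]2=[O:9]>>CO[C:4]1=[CH:6]CC[CH:3]=[C:1]1C(C)C.[C-:2]#[O+:9]`

`CO[C:4]1=[C:1](C=O)[C@H:3]2CC[C@@H:6]1[C:2]2=[O:9]>>CO[C:4]1=[CH:6]CC[CH:3]=[C:1]1C=O.[C-:2]#[O+:9]`

The two reactions drawn here belong to one class: read from left to right, each is a cheletropic loss of carbon monoxide from a cyclic ketone to a diene.

One group separates the two structures: the isopropyl member bears an isopropyl group on C1, and the formyl member bears a formyl group there; every other atom is common to both. Each reactant is a bicyclic ketone, a six-membered carbocycle spanned by a one-carbon carbonyl bridge. Within it, the bridgehead carbons C3 and C6 are joined through the ketone carbon C2, which carries O9, and through two methylene units. C3 is bonded to C1, C6 is bonded to C4, and C1 and C4 share a double bond; C4 also bears a methoxy group. In both reactions two bonds break, C3-C2 and C6-C2, and no pair of separate atoms becomes bonded. In the ring that remains, C3-C1 rises to a double bond, C4-C6 rises to a double bond, and C1-C4 drops to a single bond; in the bridge that leaves, C2-O9 rises to a triple bond. The carrier of the changed group, C1, lies on neither breaking bond and is bonded directly to C3, an atom that loses a bond. The products are carbon monoxide, made up of C2 and O9, and a six-membered ring with two conjugated double bonds, which keeps the methoxy group on C4, the changed group on C1 and the two methylene units.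

No lower barrier is named where the two lie within 1.0 kcal/mol; the zero of both barriers is the reactant at its lowest located minimum; each structure is the one optimised in the gas phase, and the solvent model is laid on it by a single point; the kind of energy and the level stay the same throughout: electronic energy, at B3LYP-D3(BJ)/def2-SVP.

In the gas phase, the isopropyl member has a barrier of 33.7 kcal/mol and the formyl member one of 35.2 kcal/mol; between the two lies a gap of 1.5 kcal/mol, the isopropyl member being the lower.

In a conductor-like polarizable continuum model of acetonitrile the barrier is 35.9 kcal/mol for the isopropyl member and 35.5 kcal/mol for the formyl member; the gap, 0.4 kcal/mol, is too close to call.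

The change from the gas phase to the conductor-like model of acetonitrile moves the isopropyl member's barrier by +2.2 kcal/mol and the formyl member's by +0.3 kcal/mol; the gap, the formyl member's barrier less the isopropyl member's, goes from +1.5 kcal/mol to -0.4 kcal/mol: a move of 1.9 kcal/mol.

Over 320 counted pairs, made of 264 reactions of this class, by size, the median move is 2.0 kcal/mol for a barrier and 0.3 kcal/mol for a gap, and eight gaps of ten move by 0.6 kcal/mol or less; where the gap is called in the gas phase, in 131 pairs, the order holds in the conductor-like model of acetonitrile in 116, turns in none and is too close to call in 15; the count holds this pair too.

With a further pair of the class in view, the gap in the gas phase stands for the gap in the conductor-like model of acetonitrile, give or take 0.6 kcal/mol in eight cases of ten; against a gap's 0.3 kcal/mol, a barrier's own median move is 2.0 kcal/mol: twice as much or more; none of these numbers says how accurate the continuum model is.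

This pair's own move of the gap, 1.9 kcal/mol, lies beyond the 0.6 kcal/mol of eight in ten; the order of the two is called in the gas phase and too close to call in the conductor-like model of acetonitrile.

How often such an estimate holds was counted on some computed cases of the class; for further cases it may hold less often.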